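Which groups sit on the reacting atoms? One partner is `c1ccc([N-:8][N+:5]#[CH:7])cc1`. A phenyl ring is bonded to N8, and N8 bears a formal negative charge. N8 is joined to N5, which bears a formal positive charge, and N5 is tied by a triple bond to C7. C7 is the terminal carbon of this chain: it carries one hydrogen and no other group.

And on the other partner? It is `N#CC[N:2]=[CH2:9]`. Its C9 is a methylene end with two hydrogens, doubly bonded to N2. N2 carries a cyanomethyl group: a methylene carbon stands on N2, and the cyano group stands on that carbon. One carbon therefore separates the cyano group from N2, and the cyano group itself sits on no reacting atom.

What do the two partners give? The product is `N#CC[N:2]1[CH:7]=[N:5][N:8](c2ccccc2)[CH2:9]1`. Its ring has five atoms, and going around it one meets N2, C7, N5, N8 and C9, with C9 closing back onto N2. The groups stay where they were: the phenyl ring on N8, the cyanomethyl group on N2, the one hydrogen on C7, the two hydrogens on C9.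

As drawn, from left to right, this step is a 1,3-dipolar cycloaddition of a nitrile imine to an imine.

Which bonds form? Two do. C7-N2 joins the terminal carbon of the one partner to the nitrogen of the other, and N8-C9 joins the nitrogen that bears the phenyl ring to the methylene end.

Which bonds are lost? As drawn, none breaks. C7-N5 is a triple bond in the one partner and a double bond in the product. N2-C9 drops to a single bond. The two formal charges on N8 and N5 are gone from the product as drawn, where every atom of the ring is neutral.

What do the reacting atoms look like on the way? At the saddle point C7, N2, C9, N8 and N5 form a ring of five atoms.

A bond's progress is the share made of its change in Wiberg bond order from end to end of the path; the energies, electronic, in the gas phase, at B3LYP-D3(BJ)/def2-SVP, count from the complex of the two partners. 9.0 kcal/mol is the barrier, -52.6 kcal/mol the reaction energy. The saddle point in numbers: C7-N2 2.15 Å (bond order 0.27) and N8-C9 2.42 Å (bond order 0.19).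

The 39 steps of its class, computed alike, have a median of 21% for how far the two forming bonds have come at the saddle point, and eight of ten lie between 19% and 24%; here it is 22% on the mean: this step lies inside that span. Of these steps the half with a reaction energy of -52.4 kcal/mol or under has its saddle points at a median of 20%, the other half at 22%: 2 points apart, the more downhill half the less far along, but step by step the tie is weak (a correlation of +0.39 between reaction energy and progress; under +0.50): in this class the two halves do not part clearly; this step is of the more downhill half. Beside two other classes computed alike, from the most downhill on, each with its median reaction energy and the median of how far the bonds have come at its saddle points: this step's class, 39 steps: -52.4 kcal/mol, 21%; a 1,3-dipolar cycloaddition of a diazo compound to a thiocarbonyl group, 49 steps: -23.1 kcal/mol, 31%; a [1,5]-sigmatropic shift of a silyl group around a cyclopentadiene ring, 218 steps: +1.8 kcal/mol, 51%. On a next step of this step's class allow for 3 points to either side of the class's median: eight of ten or more of its steps lie within that.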